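`F[C:9]([CH:5]=[CH2:2])=[CH2:4].O=C1OCC[C:3]1=[CH2:6]`

We have two bonds to make on this board: C2-C6 and C4-C3. Both form in the same step, and no bond breaks. Around them the skeleton shifts: C5-C9 rises to a double bond, and C2-C5, C9-C4 and C6-C3 each drop to a single bond. Written out for the fluoro member, the step is `F[C:9]([CH:5]=[CH2:2])=[CH2:4].O=C1OCC[C:3]1=[CH2:6]>>O=C1OCC[C@@:3]12[CH2:4][C:9](F)=[CH:5][CH2:2][CH2:6]2`. The atoms C2, C5, C9, C4, C3 and C6 make up the reacting ring of six atoms, in all four members alike. The diene supplies four of those atoms, running C2, C5, C9, C4. The other molecule, `[CH2:6]=[C:3]1CCOC1=O`, supplies C3 and C6 and stays the same throughout: C6 is a methylene end, and C3 belongs to a ring of five atoms and is bonded to its carbonyl carbon. C3 of the product belongs to two rings.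

Let us now mark what differs. It is the group on C9. We write the dienes side by side: `[CH2:2]=[CH:5][C:9](=[CH2:4])F` for fluoro, `[CH2:2]=[CH:5][C:9](=[CH2:4])Br` for bromo, `[CH2:2]=[CH:5][C:9](=[CH2:4])Cl` for chloro and `[CH2:2]=[CH:5][C:9](=[CH2:4])C` for methyl. C9 is an inner carbon of the diene, and neither new bond ends on it. It is bonded directly to C4, which takes up one new bond, and it stands two bonds away from C2, which takes up the other. As drawn, the members fall into two groups: fluoro, bromo and chloro put a halogen atom on C9, and methyl puts a carbon there.

That gives us our questions. How high is the climb for each group on C9? And which other quantities move from member to member beside it?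

Before we write energies, we agree on terms: the level is ωB97M-V/def2-TZVP//B3LYP-D3(BJ)/def2-SVP in the gas phase and the energies are given in electronic energy, unless something else is named; a barrier is counted from the separated molecules. How do the four saddle points line up? In rising order of the barrier in electronic energy above the separated molecules at ωB97M-V/def2-TZVP//B3LYP-D3(BJ)/def2-SVP in the gas phase: the bromo member, 16.4 kcal/mol, and the chloro member, 16.6 kcal/mol, about the same; the methyl member, 17.9 kcal/mol, and the fluoro member, 18.0 kcal/mol, about the same. We note a range of 1.6 kcal/mol between the lowest and the highest value of the barrier in electronic energy above the separated molecules at ωB97M-V/def2-TZVP//B3LYP-D3(BJ)/def2-SVP in the gas phase in the series. Beside it we put a range of 1.8 kcal/mol between the lowest and the highest value of the barrier in electronic energy above the separated molecules at B3LYP-D3(BJ)/def2-SVP in the gas phase in the series.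

Now the other side of the saddle point. What is the reaction energy of each member? We start the list with a reaction energy of -48.1 kcal/mol in electronic energy between the separate, relaxed molecules of the two sides at ωB97M-V/def2-TZVP//B3LYP-D3(BJ)/def2-SVP in the gas phase for the fluoro member. Next comes a reaction energy of -49.4 kcal/mol in electronic energy between the separate, relaxed molecules of the two sides at ωB97M-V/def2-TZVP//B3LYP-D3(BJ)/def2-SVP in the gas phase for the bromo member. Beside them we write a reaction energy of -48.0 kcal/mol in electronic energy between the separate, relaxed molecules of the two sides at ωB97M-V/def2-TZVP//B3LYP-D3(BJ)/def2-SVP in the gas phase for the chloro member. The fourth entry is a reaction energy of -48.5 kcal/mol in electronic energy between the separate, relaxed molecules of the two sides at ωB97M-V/def2-TZVP//B3LYP-D3(BJ)/def2-SVP in the gas phase for the methyl member.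

Let us go back to the saddle point itself, and agree on terms once again: the bond orders are of Wiberg's kind, in the IAO basis and the charges are IAO charges, at B3LYP-D3(BJ)/def2-SVP. Where on the path does it stand? The transition state is early in all four members. Which of the two new bonds has come further? We begin with the fluoro member, where C2-C6 has covered 44% of the way to its product bond order at the transition state of the fluoro member and C4-C3 has covered 27% of the way to its product bond order. C2-C6 is further along than C4-C3 at the transition state of the fluoro member. Moving to the bromo diene, C2-C6 has covered 43% of the way to its product bond order at the transition state of the bromo member and C4-C3 has covered 27% of the way to its product bond order. For the chloro diene, C2-C6 has covered 44% of the way to its product bond order at the transition state of the chloro member and C4-C3 has covered 27% of the way to its product bond order. In the methyl diene, C2-C6 has covered 43% of the way to its product bond order at the transition state of the methyl member and C4-C3 has covered 26% of the way to its product bond order. At the transition state of the methyl member, C4-C3 is less advanced than C2-C6.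

One final quantity, then, on one carbon. C4 is the diene end bonded to C9, the carbon that bears the varied group. What charge does it carry at the saddle point in each member? In rising order of the charge on C4 at the transition state: the fluoro member, -0.32 e; the bromo member, -0.28 e, and the chloro member, -0.28 e, and the methyl member, -0.27 e, about the same.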